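`C[C:8]1(C)[C:7](=O)[O:5][C@@H:4]1c1ccoc1>>C[C:8](C)=[CH:4]c1ccoc1.O=[C:7]=[O:5]`

`C[C:8]1(C)[C:7](=O)[O:5][C@@H:4]1c1ccccc1F>>C[C:8](C)=[CH:4]c1ccccc1F.O=[C:7]=[O:5]`

Each of the two reactions drawn here, read from left to right, is a loss of carbon dioxide from a beta-lactone ([2+2] cycloreversion to an alkene).

One group is changed between the two structures: the aromatic ring on C4. In the 3-furyl member that ring is a furan, a five-membered ring holding one oxygen, joined through a ring carbon that has no bond to the ring oxygen. In the 2-fluorophenyl member it is a benzene ring with a fluorine on the carbon next to the point of attachment. Everything else is shared. Each reactant is a beta-lactone, a four-membered ring of three carbons and one oxygen. Its atoms run C4, O5, C7, C8 and back to C4. C7 is the carbonyl carbon, O5 is the ring oxygen bonded to it, C8 carries two methyl groups, and C4 carries one hydrogen beside the changed group. In both reactions C8-C7 and C4-O5 break. C8-C4 rises to a double bond, and O5-C7 rises to a double bond. C4 is itself a reacting atom: the changed group sits on an atom that loses a bond. The products are carbon dioxide, made up of C7, O5 and the carbonyl oxygen, and an alkene, in which C8 with its two methyl groups is doubly bonded to C4, still bearing its hydrogen and its ring.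

Both members' barriers are counted from the reactant at its lowest located minimum; the numbers compared are electronic energies at B3LYP-D3(BJ)/def2-SVP; each structure is the one optimised in the gas phase, and the solvent model is laid on it by a single point; a gap is called only where it is larger than 1.0 kcal/mol.

The barriers in the gas phase are 32.6 kcal/mol for the 3-furyl member and 38.5 kcal/mol for the 2-fluorophenyl member; between the two lies a gap of 5.9 kcal/mol, the 3-furyl member being the lower.

The 3-furyl member comes to a barrier of 29.4 kcal/mol in a conductor-like polarizable continuum model of toluene, the 2-fluorophenyl member to one of 35.9 kcal/mol; between the two lies a gap of 6.5 kcal/mol, the 3-furyl member being the lower.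

With the change of medium the 3-furyl member's barrier moves by -3.2 kcal/mol and the 2-fluorophenyl member's by -2.6 kcal/mol; with its sign, as the 2-fluorophenyl member's barrier less the 3-furyl member's, the gap reads +5.9 kcal/mol and then +6.5 kcal/mol: a move of 0.6 kcal/mol.

With 196 pairs of 106 reactions of this class counted, barriers move by 2.2 kcal/mol in the median, gaps by 0.8 kcal/mol, each taken without its sign; in eight of ten pairs the gap moves by 1.6 kcal/mol at most; of the 151 pairs whose gap is called in the gas phase, the order is kept in the conductor-like model of toluene by 145, turned round by none and too close to call for 6; the count holds this pair too.

For a further pair of this class, carry the gap over from the gas phase to the conductor-like model of toluene unchanged and allow 1.6 kcal/mol, which covers eight cases of ten; a single barrier is another matter: its median move, 2.2 kcal/mol, is at least twice the gap's, 0.8 kcal/mol; none of these numbers says how accurate the continuum model is.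

For this pair the gap's move is 0.6 kcal/mol: within the 1.6 kcal/mol of eight in ten; the order of the two holds, with the 3-furyl member the lower in the gas phase as in the conductor-like model of toluene.

How often such an estimate holds was counted on some computed cases of the class; for further cases it may hold less often.

On the same geometries the more reliable ωB97M-V/def2-TZVP gives gas-phase barriers of 39.4 kcal/mol for the 3-furyl member and 45.5 kcal/mol for the 2-fluorophenyl member.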